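`CO[C:1]([O:8][CH2:7][C:9](OC(F)(F)F)=[CH2:2])=[S:4]>>CO[C:1](=[O:8])[S:4][CH2:2][C:9](OC(F)(F)F)=[CH2:7]`

`CO[C:1]([O:8][CH2:7][C:9](c1ccccc1)=[CH2:2])=[S:4]>>CO[C:1](=[O:8])[S:4][CH2:2][C:9](c1ccccc1)=[CH2:7]`

As drawn, from left to right, either reaction is a [3,3] rearrangement of an O-allylic thiono compound to the S-allylic thiolo compound, drawn as one step.

The reacting frame stays the same in both reactions: the six atoms S4, C1, O8, C7, C9 and C2, with a methoxy group on C1 that sits outside this frame. In each reactant, C1 carries that methoxy group, a double bond to S4 and a single bond to O8. O8 is joined to the methylene carbon C7, C7 is joined to C9, and C9 is double-bonded to the terminal methylene carbon C2. In both reactions the S4-C2 bond forms and the O8-C7 bond breaks. S4-C1 drops to a single bond and C1-O8 rises to a double bond; C9-C2 drops to a single bond and C7-C9 rises to a double bond.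

The one group that is changed stands on C9: the trifluoromethoxy member has a trifluoromethoxy group there, bound through its oxygen, and the phenyl member has a phenyl ring. C9 is an end of neither S4-C2 nor O8-C7; it is the neighbour of C2, which gains a bond, and of C7, which loses one. In each product, C1 bears the methoxy group, a double bond to O8 and a single bond to S4, while S4 is joined to C2, C2 to C9, and C9 is double-bonded to the terminal methylene carbon C7.

Both levels are asked on one set of geometries, optimised at B3LYP-D3(BJ)/def2-SVP; all barriers here are electronic energies in the gas phase; which barrier is the lower is said only for gaps over 1.0 kcal/mol; for either member a barrier is the height above the reactant at its lowest located minimum. For the trifluoromethoxy member the barrier at B3LYP-D3(BJ)/def2-SVP is 28.3 kcal/mol, for the phenyl member it is 23.7 kcal/mol; the gap is 4.6 kcal/mol, and the lower barrier is the phenyl member's. At B3LYP-D3(BJ)/def2-TZVP the calculation gives 26.9 kcal/mol for the trifluoromethoxy member and 22.8 kcal/mol for the phenyl member; the phenyl member's is the lower by 4.1 kcal/mol. Set against B3LYP-D3(BJ)/def2-SVP, B3LYP-D3(BJ)/def2-TZVP moves the trifluoromethoxy member's barrier by -1.4 kcal/mol and the phenyl member's by -0.9 kcal/mol; taken as the phenyl member's barrier less the trifluoromethoxy member's, the gap is -4.6 kcal/mol at B3LYP-D3(BJ)/def2-SVP and -4.1 kcal/mol at B3LYP-D3(BJ)/def2-TZVP, a move of 0.5 kcal/mol. With 143 pairs of 121 reactions of this class counted, a single barrier moves by a median of 1.4 kcal/mol, the gap of a pair by a median of 0.3 kcal/mol, signs left aside; eight of ten gaps keep within 0.8 kcal/mol; of the 79 pairs whose gap is called at B3LYP-D3(BJ)/def2-SVP, the order is kept at B3LYP-D3(BJ)/def2-TZVP by 63, turned round by none and too close to call for 16; this pair is among those counted. With a further pair of the class in view, the gap at B3LYP-D3(BJ)/def2-TZVP is estimated as the gap at B3LYP-D3(BJ)/def2-SVP, plus or minus 0.8 kcal/mol in eight cases of ten; a single barrier is another matter: its median move, 1.4 kcal/mol, is at least twice the gap's, 0.3 kcal/mol; what is counted is how the change of level carries through a pair, not the error of either level. This pair's own move of the gap, 0.5 kcal/mol, lies within the 0.8 kcal/mol of eight in ten; the phenyl member has the lower barrier at B3LYP-D3(BJ)/def2-SVP and at B3LYP-D3(BJ)/def2-TZVP alike: the order holds.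

How often such an estimate holds was counted on some computed cases of the class; for further cases it may hold less often.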